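What can be said for certain before any calculation is consulted? Only what the drawings show. In `C[CH:4]=[C:7]=O` a methyl group sits on C4, which carries one hydrogen and is doubly bonded to C7, and C7 in turn carries an oxygen. In `CC(C)[CH:3]=[C:8]=O` an isopropyl group sits on C3, which is doubly bonded to C8, and C8 carries the other oxygen. The step drawn here, read from left to right, is a [2+2] cycloaddition of two ketenes to a cyclobutane-1,3-dione. The drawn product `CC(C)[C@H:3]1[C:8](=O)[C@H:4](C)[C:7]1=O` is a four-membered ring with two carbonyl groups on opposite corners. Going round it, C3 is joined to C7 and to C8, and C4 is joined to the same two carbons. Two bonds form, C4-C8 and C7-C3. C4-C7 drops to a single bond, and C3-C8 drops to a single bond.

What has to be known next? The shape of the path, the order of the two new bonds, the place of the transition state and its height.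

From the structures one would expect the two ends of each ketene to play different parts. The forecaster reasoned that C3 and C4 would be the nucleophilic ends and that C7 and C8 would be the electrophilic ends. It expected one of these nucleophilic ends to attack the other partner's carbonyl carbon and build up charge separation. It expected the closing of the second bond to quench that charge. The forecaster concluded that the path would run in two stages through one transition state.

The forecaster argued that the isopropyl group would make C3 the better nucleophile and that C7 would be the better electrophile. The forecaster concluded that C3 should pair with C7 and that C7-C3 would form before C4-C8.

The forecaster reasoned that both ketenes would lose their cumulated double bonds and that no catalyst would be there to help. It expected the climb to have to pay for the new ring. The forecaster pictured a saddle that would look like an intermediate geometry on the path and unlike the product, and it judged that the transition state would be central.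

All of that came from drawings alone, and each point needs a number. Two conventions come in here. Unless something else is named, an energy here is an electronic energy at B3LYP-D3(BJ)/def2-SVP in the gas phase, and a barrier is counted from the complex of the two partners. The charges are IAO charges and the bond orders are of Wiberg's kind, in the IAO basis.

Start with the atoms themselves, and look at the two new carbon-carbon contacts, C4-C8 and C7-C3, at a point on the climb. At 26% of the stretch of the path in which the bonds change the electronic energy at B3LYP-D3(BJ)/def2-SVP in the gas phase is 17.8 kcal/mol above the complex of the two partners, with C4-C8 at 1.82 Å (bond order 0.52), C7-C3 at 2.78 Å (0.07).

Where on that stretch is the transition state? The transition state lies at 32% of the stretch of the path in which the bonds change. And which of the two new bonds stands further on there? C4-C8 is further along than C7-C3 at the transition state. On the place of the saddle, the blind forecast that the transition state would be central holds: judged by how far the bond changes have come, the transition state is central.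

How high is that saddle? The calculation finds a barrier in electronic energy above the complex of the two partners at B3LYP-D3(BJ)/def2-SVP in the gas phase that comes to 18.3 kcal/mol. Beside it stands a barrier in electronic energy above the complex of the two partners at ωB97M-V/def2-TZVP//B3LYP-D3(BJ)/def2-SVP in the gas phase that comes to 20.9 kcal/mol. The blind forecast of 27.0 kcal/mol for the barrier in electronic energy above the complex of the two partners at B3LYP-D3(BJ)/def2-SVP in the gas phase was 8.7 kcal/mol too high.

Do the two new bonds change together or one after the other? Each can be timed on the same stretch. C4-C8 is half changed at 24% of the stretch of the path in which the bonds change, and C7-C3 is half changed at 56% of that stretch. The blind forecast that C7-C3 would change before C4-C8 along the path does not hold: along the path C4-C8 changes before C7-C3.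

And the shape of the whole path? The forecast that the path would run in two stages does not hold: the path has a single stage.

One check remains: how far does the stretch reach? Look at the same two bonds at its close. At 100% of the stretch of the path in which the bonds change the electronic energy at B3LYP-D3(BJ)/def2-SVP in the gas phase is 8.8 kcal/mol below the complex of the two partners, with C4-C8 at 1.53 Å (bond order 0.92), C7-C3 at 1.65 Å (0.86). At 100% of that stretch the path is not yet at its end: the energy there lies 18.5 kcal/mol above the minimum at the product end of the path. The calculation gives a reaction energy of -27.3 kcal/mol in electronic energy between the minima at the two ends of the path at B3LYP-D3(BJ)/def2-SVP in the gas phase.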